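`C[c:6]1[n:9][n:3][cH:8][n:11][n:7]1.[CH:2]#[CH:1]>>C[C@@:6]12[N:9]=[N:3][C@@H:8]([N:11]=[N:7]1)[CH:1]=[CH:2]2`

`C[c:6]1[n:9][n:3][cH:8][n:11][n:7]1.COB(OC)[C:2]#[CH:1]>>COB(OC)[C:2]1=[CH:1][C@@H:8]2[N:3]=[N:9][C@@:6]1(C)[N:7]=[N:11]2`

The two reactions drawn here belong to one class: read from left to right, each is a Diels-Alder reaction of an azine with an alkyne.

One change separates the two drawings: the hydrogen member has a hydrogen on C2 of the alkyne, and the dimethoxyboryl member has a dimethoxyboryl group there, with boron bonded directly to C2 and carrying two methoxy groups. The azine is the same molecule in both: a six-membered ring of four nitrogens and two carbons, read round as C6, N9, N3, C8, N11, N7. C6 bears a methyl group and C8 a hydrogen. The alkyne is C1 and C2 joined by a triple bond, with a hydrogen on C1 in both members. Two bonds form in each reaction: C6-C2 and C8-C1. No bond is drawn as breaking. C2-C1 drops to a double bond. Inside the azine, C6-N7, C6-N9, N11-C8 and N3-C8 each drop to a single bond, and N7-N11 and N9-N3 each rise to a double bond. The changed group stands directly on C2, an atom that gains a bond. Each product is bicyclic: C6 and C8 are the bridgeheads, linked by three two-atom bridges, N9-N3, N7-N11 and C2-C1, each drawn double.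

No lower barrier is named where the two lie within 1.0 kcal/mol; the zero of both barriers is the separated molecules; no structure is optimised anew for either level: the geometries are those of B3LYP-D3(BJ)/def2-SVP; the kind of energy and the medium stay the same throughout: electronic energy, in the gas phase. The hydrogen member comes to a barrier of 14.2 kcal/mol at B3LYP-D3(BJ)/def2-SVP, the dimethoxyboryl member to one of 10.2 kcal/mol; the dimethoxyboryl member's is the lower by 4.0 kcal/mol. The barriers at ωB97M-V/def2-TZVP are 17.9 kcal/mol for the hydrogen member and 15.4 kcal/mol for the dimethoxyboryl member: the two lie 2.5 kcal/mol apart, and the dimethoxyboryl member has the lower barrier. From B3LYP-D3(BJ)/def2-SVP to ωB97M-V/def2-TZVP the hydrogen member's barrier moves by +3.7 kcal/mol and the dimethoxyboryl member's by +5.2 kcal/mol; the gap, the dimethoxyboryl member's barrier less the hydrogen member's, goes from -4.0 kcal/mol to -2.5 kcal/mol: a move of 1.5 kcal/mol. With 100 pairs of 84 reactions of this class counted, the same change of level moves a barrier by 4.1 kcal/mol in the median and a pair's gap by 0.5 kcal/mol, sizes without sign; eight of ten gaps move by 1.2 kcal/mol or less; 46 of the pairs have a gap that is called at B3LYP-D3(BJ)/def2-SVP: at ωB97M-V/def2-TZVP the order is kept in 39 of these, turned round in none and too close to call in 7; this pair is one of those counted. Should a further pair of this class come up, the gap at ωB97M-V/def2-TZVP is usually found within 1.2 kcal/mol of the gap at B3LYP-D3(BJ)/def2-SVP; a single barrier is another matter: its median move, 4.1 kcal/mol, is at least twice the gap's, 0.5 kcal/mol; none of these numbers says how accurate either level is. For this pair the gap's move is 1.5 kcal/mol: beyond the 1.2 kcal/mol that covers eight cases of ten; the dimethoxyboryl member has the lower barrier at B3LYP-D3(BJ)/def2-SVP and at ωB97M-V/def2-TZVP alike: the order holds.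

How often such an estimate holds was counted on some computed cases of the class; for further cases it may hold less often.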